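Between the two sides of `O=[S:2]1(=O)[CH2:8][CH:3]=[CH:4][CH:7]=[C:10](c2c(F)c(F)c(F)c(F)c2F)[CH2:5]1>>O=[S:2]=O.Fc1c(F)c(F)c([C:10](/[CH:7]=[CH:4]\[CH:3]=[CH2:8])=[CH2:5])c(F)c1F`, the bonds to be broken are C8-S2 and C5-S2, and none has to be made between atoms that start apart. The reactant, `O=[S:2]1(=O)[CH2:8][CH:3]=[CH:4][CH:7]=[C:10](c2c(F)c(F)c(F)c(F)c2F)[CH2:5]1`, is a seven-membered ring of six carbons and one sulfur. Going round it from S2, one meets the methylene carbon C8, then the double bond between C3 and C4, then the double bond between C7 and C10, and finally the methylene carbon C5, which is joined back to S2. Two oxygen atoms stand on S2, each doubly bonded as drawn. Every species in the step is neutral and carries no formal charge. The products are sulfur dioxide, `O=[S:2]=O`, which keeps both of these oxygen atoms on S2, and the open chain `C=C/C=C\C(=C)c1c(F)c(F)c(F)c(F)c1F`. The step drawn here, read from left to right, is a cheletropic loss of sulfur dioxide from a 2,7-dihydrothiepine 1,1-dioxide to a hexa-1,3,5-triene whose middle double bond is cis along the chain.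

Once S2 has parted from C8 and C5, these two carbons are the ends of a chain of six carbons that runs C8, C3, C4, C7, C10, C5. The double bonds of the ring then shift by one position along that chain, and their number goes from two to three. C8-C3 rises to a double bond, C4-C7 rises to a double bond, and C10-C5 rises to a double bond. C3-C4 drops to a single bond, and C7-C10 drops to a single bond. In the drawn product, C3 and C10 stand cis across the double bond between C4 and C7.

The one substituent of the step stands on C10: a pentafluorophenyl group, bonded to C10 through one ring carbon and bearing fluorine on each of the other five. The bonds of that group stay as drawn on both sides of the reaction. The two carbons attached to sulfur are alike in themselves, each a methylene carbon with two hydrogens, and they differ in their neighbours. C5 lies next to C10, the carbon with the pentafluorophenyl group, whereas C8 lies next to C3, which carries a hydrogen, as do C4 and C7. In the triene, C10 holds the pentafluorophenyl group and the methylene end C5, and C3 holds the other methylene end, C8.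

At B3LYP-D3(BJ)/def2-SVP in the gas phase: electronic energies, counted from the minimum at the reactant end of the path; a bond's progress is the share made of its change in Wiberg bond order between the path's two ends. 20.1 kcal/mol is the barrier, +11.0 kcal/mol the reaction energy. The saddle point has C8-S2 at 2.54 Å (bond order 0.19) and C5-S2 at 2.19 Å (bond order 0.37). At the saddle point the two breaking bonds have come 63% of their way on the mean; its class, 106 steps computed alike, has a median of 64%, with eight of ten from 59% to 67%: this step lies inside that span. Up to a reaction energy of +12.3 kcal/mol, their median, these steps make up the less uphill half, with saddle points at a median of 63%; the other half at 65%: 2 points apart, the less uphill half the less far along, but step by step the tie is weak (a correlation of +0.47 between reaction energy and progress; under +0.50): in this class the two halves do not part clearly; this step is of the less uphill half. Three classes, computed alike and ordered by their median reaction energies, each with that median and, behind it, the median of how far the bonds have come at its saddle points: a 1,3-dipolar cycloaddition of an azomethine imine to an alkyne, 58 steps: -58.4 kcal/mol, 24%; an uncatalysed four-centre hydrosilylation of an imine, 48 steps: -28.6 kcal/mol, 46%; this step's class, 106 steps: +12.3 kcal/mol, 64%. Eight of ten or more of the steps of this step's class keep within 5 points of its median; allow for as much on a next step of the class. The def2-SVP basis is too small for the bonds of oxidised sulfur. With the geometries unchanged, a better level, ωB97M-V/def2-TZVP, gives this step a barrier of 36.9 kcal/mol and a reaction energy of +21.4 kcal/mol. At ωB97M-V/def2-TZVP the median reaction energy for this step's class would be about +22 kcal/mol in place of +12.3 kcal/mol.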